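`CN(C)[c:6]1nc[cH:3][n:9][n:5]1.COC(=O)C[C:1]#[CH:8]`

C6-C8 and C3-C1 form, and C6-N5 and N9-C3 break, in `CN(C)[c:6]1nc[cH:3][n:9][n:5]1.COC(=O)C[C:1]#[CH:8]>>COC(=O)C[c:1]1[cH:3]cn[c:6](N(C)C)[cH:8]1.[N:9]#[N:5]`. The step drawn here, read from left to right, is a Diels-Alder reaction of a triazine or pyridazine with an alkyne in which dinitrogen leaves in the same kinetic step. From the saddle point the path followed at this level leads down to the aromatic ring and dinitrogen; at the bicyclic adduct's geometry, far below the saddle point, it crosses a nearly flat shelf, falling only a little, without stopping at a minimum: on this path cycloaddition and loss of dinitrogen are one step.

Which molecule brings which atoms to these four bonds? The triazine brings C6, N5, N9 and C3. Its six-membered ring holds three nitrogens and three carbons: going round from C6, the ring atoms are C6, an unlabelled nitrogen, an unlabelled carbon with its hydrogen, C3, N9 and N5, and N5 is bonded back to C6. The alkyne brings C8 and C1, joined to each other by a triple bond. Neither molecule carries a formal charge.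

What sits at the four carbons that gain a new partner? C6 bears the dimethylamino group, and C3 bears one hydrogen. C8 is the terminal carbon of the alkyne and bears one hydrogen. C1 bears a methylene group, and this methylene carbon is joined to the carbonyl carbon of a methyl ester.

Where do N5 and N9 go? These two nitrogens are bonded to each other in the triazine, and they leave as dinitrogen, drawn with a triple bond between them.

What ring is left behind? C8 and C1 bridge the chain of four atoms that runs from C6 to C3, and this gives a six-membered pyridine ring with one nitrogen. C8-C1, a triple bond in the alkyne, is a ring bond in the pyridine. There, C8 with its hydrogen stands between C6 and C1, the two ring carbons that carry substituents.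

No structure was relaxed in a solvent model: each such model acts on the gas-phase geometries as they are; every barrier is taken from the separated molecules; barriers are told in electronic energy, at B3LYP-D3(BJ)/def2-SVP. This step has a barrier of 24.7 kcal/mol in a conductor-like polarizable continuum model of acetonitrile and one of 27.3 kcal/mol in the SMD (solvation model based on density) continuum model of acetonitrile, and the shift is +2.6 kcal/mol. Looking at all 208 counted steps of this class, the median of the shifts is +0.9 kcal/mol, and +0.4 kcal/mol to +1.4 kcal/mol is the span of eight in ten; this step, itself counted, lies above that span. With a further step of the class in view, its barrier in the conductor-like model of acetonitrile plus 0.9 kcal/mol stands for the one in the SMD model of acetonitrile; the margin that goes with the estimate is 0.5 kcal/mol, the span's greatest distance from the median; the margin tells how well the one model's barrier can stand in for the other's, nothing on either model's accuracy; the margin of this class is larger than half of its median shift (0.5 kcal/mol against 0.9 kcal/mol): in eight of ten counted steps the barrier shifts the same way, by +0.4 kcal/mol at one end and +1.4 kcal/mol at the other. Carried out on this step, the rule gives 24.7 kcal/mol plus 0.9 kcal/mol, that is 25.6 kcal/mol, beside 27.3 kcal/mol computed in the SMD model of acetonitrile; the two lie 1.7 kcal/mol apart, outside the margin; had nothing been added, 2.6 kcal/mol would lie between the two.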